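What could the forecaster see, and what not? It had the two drawn structures, `C=CC(=O)OC(=C)C(C)=O` and `C=C1OC(=O)C1CC(C)=O`, the list of bonds that change, and the name of the method. It had no length, no energy and no bond order.

What do the drawings alone say? With labels the step is `C=[C:2](OC(=O)[CH:6]=[CH2:3])[C:1](C)=O>>C=[C:2]1OC(=O)[CH:6]1[CH2:3][C:1](C)=O`. In the reactant C2 carries the acetyl carbon C1, a terminal methylene group and the ester oxygen. C6 and C3 are the two alkene carbons of the acrylate part. In the product C2-C6 is a new bond, and it closes a ring of four atoms that holds the ester oxygen and the ester carbonyl carbon. C1-C3 forms as well, C2-C1 breaks, and C6-C3 drops to a single bond. The reacting atoms C1, C2, C6 and C3 make a ring of four at the saddle point.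

How did the forecaster get from there to its guesses? The forecaster reasoned that a four-centred acyl shift should be cramped and poor in orbital overlap. It thought that the attack of C2 on C6 would go against the natural polarity of a conjugate addition. The forecaster argued that the carbonyl group on C1 could spread some charge at the migrating centre, but that this would not be enough to make the step easy. The forecaster assumed that the small ring and the lost conjugation would make the product the costlier side, so it expected a transition state that would lie late, with the forming bonds fairly short. It expected C2-C6 to be the shorter and more advanced of the two forming bonds, since it pictured the acyl shift as coming behind the ring closure.

What has to be known about the geometry? The calculation gives 2.02 Å for C2-C6 and 1.77 Å for C1-C3 and 1.86 Å for C2-C1 at the transition state. On the two forming bonds: C1-C3 at the transition state, 1.77 Å, is shorter than C2-C6, 2.02 Å.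

Lengths say where the atoms stand; how much bonding is there? A convention is needed for that question: charges are IAO charges and bond orders are Wiberg bond orders in the IAO basis, at B3LYP-D3(BJ)/def2-SVP on the data set's geometries. On how far each bond has come: C2-C6 has made 33% of its change in bond order at the transition state, and C1-C3 has made 63% of its change in bond order. The guess that C2-C6 would be the shorter and more advanced forming bond does not hold. For the breaking bond, C2-C1 has made 46% of its change in bond order. The alkene bond shows a bond order of 1.23 for C6-C3. Over the set, the three forming and breaking bonds have made 47% of their change in bond order on average. How evenly do the bonds share the change? The calculation gives a synchronicity of 0.84 at the transition state. And where does the charge sit on the migrating carbon and its new neighbour? The calculation puts 0.36 e on C1 at the transition state and -0.32 e on C3.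

Now the energies, and a word on what they mean: the level is B3LYP-D3/TZVP in the gas phase and the energies are given in electronic energy, unless something else is named; a barrier is counted from the reactant as the data set optimised it on its own. The RGD1 data set gives the energies, at B3LYP-D3/TZVP; ours, on the set's geometries, are the bond orders and charges, at B3LYP-D3(BJ)/def2-SVP; the set assigned the saddle point to this reaction with a trained classifier, and it reports no path followed from it at a DFT level. How high is the climb? The calculation gives a 76.6 kcal/mol barrier in electronic energy at B3LYP-D3/TZVP in the gas phase (above the reactant as the data set optimised it on its own). How do the two sides compare? The calculation gives a 0.9 kcal/mol reaction energy in electronic energy at B3LYP-D3/TZVP in the gas phase (between the molecules of the two sides, each as the data set optimised it on its own). For the back reaction it gives a reverse barrier in electronic energy at B3LYP-D3/TZVP in the gas phase (above the product as the data set optimised it on its own) that comes to 75.8 kcal/mol.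

What became of each item? On the ring-closing bond: the blind forecast of 1.95 Å for C2-C6 at the transition state was 0.07 Å too short, which counts as a hit. On the bond to the migrating carbon: the forecast of 2.20 Å for C1-C3 was 0.43 Å too long. On the place of the saddle point between the two sides: the blind forecast that the transition state would be late does not hold: this is a central transition state. On the height: the blind forecast of 54.0 kcal/mol for the barrier in electronic energy at B3LYP-D3/TZVP in the gas phase (above the reactant as the data set optimised it on its own) was 22.6 kcal/mol too low.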